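The reactant `[H]/N=C(/C[CH:9]=[CH2:7])[C:8](N)([OH:5])[OH:1]` carries, on the carbon C8, an amino group and two hydroxyl groups, O5 with its hydrogen and O1 with H1. C8 is attached to an imine carbon, and that same carbon bears a methylene group leading to a terminal alkene, C9 joined to C7 by a double bond. C9 is the inner alkene carbon and C7 the outer methylene end. The product `[H]/N=C(/C[CH:9]([CH3:7])[OH:5])[C:8](N)=[O:1]` has an amide where the diol carbon was, and a secondary alcohol with a methyl group where the alkene was. Reading one structure against the other gives the list of changes. C7-H1 forms and C9-O5 forms. O1-H1 breaks and C8-O5 breaks. C8-O1 rises to a double bond, and C9-C7 drops to a single bond. The labelled reaction is `[H]/N=C(/C[CH:9]=[CH2:7])[C:8](N)([OH:5])[OH:1]>>[H]/N=C(/C[CH:9]([OH:5])[CH3:7])[C:8](N)=[O:1]`. The atoms H1, O1, C8, O5, C9 and C7 make up a ring of six atoms at the transition state, so the two hydroxyl groups on C8 hand the elements of water to the alkene within one molecule.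

From the structures alone, the forecaster reasoned that moving a proton from oxygen to an alkene carbon is costly. It reasoned likewise that a neutral hydroxyl group would leave a saturated carbon only with difficulty, so a high barrier was expected. The forecaster expected the proton to move to C7 before O5 reaches C9, since positive character on C9 should be what lets that carbon accept O5. The forecaster pictured C7 and C9 as pyramidalized at the saddle point, so the transition state should be late. The proton transfer and the swing of O5 from C8 to C9 were expected to be separate enough that the path would run in two stages.

Following the path needs conventions for energies and for bonds: barriers are counted from the minimum at the reactant end of the path; unless something else is named they are given in electronic energy, in the gas phase, at B3LYP-D3(BJ)/def2-SVP. For the bonds, the charges are IAO charges and the bond orders are of Wiberg's kind, in the IAO basis.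

Where does the top of the path lie, and where do the four bonds of the ring stand there? In the calculation, at 36% of the stretch of the path in which the bonds change the electronic energy at B3LYP-D3(BJ)/def2-SVP in the gas phase is 46.9 kcal/mol above the minimum at the reactant end of the path, with C7-H1 at 1.29 Å (bond order 0.54), C9-O5 at 1.95 Å (0.40), O1-H1 at 1.38 Å (0.32), C8-O5 at 1.58 Å (0.67). The climb to this point amounts to a 46.9 kcal/mol barrier in electronic energy above the minimum at the reactant end of the path at B3LYP-D3(BJ)/def2-SVP in the gas phase. A single-point energy on the same geometry yields a 51.4 kcal/mol barrier in electronic energy above the minimum at the reactant end of the path at ωB97M-V/def2-TZVP//B3LYP-D3(BJ)/def2-SVP in the gas phase. On the height of the climb, the blind forecast of 44.0 kcal/mol for the barrier in electronic energy above the minimum at the reactant end of the path at B3LYP-D3(BJ)/def2-SVP in the gas phase was 2.9 kcal/mol too low. Regarding the place of the saddle point, the blind forecast that the transition state would be late does not hold: judged by how far the bond changes have come, the transition state is central.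

The proton and the two carbon-oxygen bonds can be set against each other at this geometry. On the carbon side of the proton, C7-H1 is further along than C9-O5 at the transition state. O1-H1 is further along than C8-O5 at the transition state. As to the sequence over the whole path, the blind forecast that C7-H1 would change before C9-O5 along the path has the numbers leaning its way: they put C7-H1 ahead, though not by enough on every measure for a firm call. The forecast that the path would run in two stages does not hold: the path runs in one stage.

What remains to look at is the product end of the stretch, where O5 is to be found on C9 and H1 in the new methyl group. There at 99% of the stretch of the path in which the bonds change the electronic energy at B3LYP-D3(BJ)/def2-SVP in the gas phase is 4.3 kcal/mol below the minimum at the reactant end of the path, with C7-H1 at 1.10 Å (bond order 0.92), C9-O5 at 1.45 Å (0.94), O1-H1 at 1.95 Å (0.03), C8-O5 at 2.15 Å (0.09).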